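Drawn in full, the step is `C/[N:5]=[C:1](\c1ccccc1Cl)[O:3][c:2]1ccccc1>>C[N:5]([C:1](c1ccccc1Cl)=[O:3])[c:2]1ccccc1`: N5 carries a methyl group, C1 carries a chlorophenyl ring, and O3 joins C1 to the phenyl ring at C2. As drawn, from left to right, this step is a Chapman rearrangement. C2-N5 forms and C2-O3 breaks, so the phenyl ring passes from O3 to N5. O3-C1 rises to a double bond and C1-N5 drops to a single bond.

The forecaster pictured the nitrogen lone pair attacking C2 through a compact arrangement of N5, C1, O3 and C2. It reasoned that a migrating ring with no electron-withdrawing substituent would do nothing to stabilize negative charge developing on it. The forecaster judged that both features would push the barrier up. The forecaster expected the step to run downhill, with a strong carbon-oxygen double bond replacing a weaker carbon-nitrogen double bond and a carbon-oxygen single bond.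

Unless something else is named, an energy here is an electronic energy at ωB97M-V/def2-TZVP on geometries from B3LYP-D3(BJ)/def2-SVP in the gas phase, and a barrier is counted from the reactant at its lowest located minimum. The calculation finds a barrier in electronic energy above the reactant at its lowest located minimum at ωB97M-V/def2-TZVP//B3LYP-D3(BJ)/def2-SVP in the gas phase that comes to 42.1 kcal/mol. The blind forecast of 38.0 kcal/mol for the barrier in electronic energy above the reactant at its lowest located minimum at ωB97M-V/def2-TZVP//B3LYP-D3(BJ)/def2-SVP in the gas phase was 4.1 kcal/mol too low.

Zero-point energy is the vibrational energy that a molecule retains even in its lowest vibrational state. With that term included, the saddle point stands at a barrier in electronic energy with zero-point energy above the reactant at its lowest located minimum at ωB97M-V/def2-TZVP//B3LYP-D3(BJ)/def2-SVP in the gas phase that comes to 40.6 kcal/mol. Enthalpy gives a barrier in enthalpy above the reactant at its lowest located minimum at ωB97M-V/def2-TZVP//B3LYP-D3(BJ)/def2-SVP in the gas phase that comes to 40.4 kcal/mol. Free energy enters with a barrier in free energy (harmonic, 1 atm) above the reactant at its lowest located minimum at ωB97M-V/def2-TZVP//B3LYP-D3(BJ)/def2-SVP in the gas phase that comes to 41.6 kcal/mol. The treatment of the low modes brings a barrier in free energy (low modes after Grimme, 1 atm) above the reactant at its lowest located minimum at ωB97M-V/def2-TZVP//B3LYP-D3(BJ)/def2-SVP in the gas phase that comes to 41.0 kcal/mol. The standard state comes next, with a barrier in free energy (harmonic, 1 M) above the reactant at its lowest located minimum at ωB97M-V/def2-TZVP//B3LYP-D3(BJ)/def2-SVP in the gas phase that comes to 41.6 kcal/mol and a barrier in free energy (low modes after Grimme, 1 M) above the reactant at its lowest located minimum at ωB97M-V/def2-TZVP//B3LYP-D3(BJ)/def2-SVP in the gas phase that comes to 41.0 kcal/mol.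

Now the level of theory. With the saddle point and the minima on both sides kept as optimised at B3LYP-D3(BJ)/def2-SVP, the barrier in electronic energy above the reactant at its lowest located minimum in the gas phase comes to 40.9 kcal/mol at B3LYP-D3(BJ)/def2-SVP, 41.2 kcal/mol at B3LYP-D3(BJ)/6-31G(d), 44.8 kcal/mol at M06-2X/6-31G(d), 44.6 kcal/mol at M06-2X/def2-TZVP and 42.1 kcal/mol at ωB97M-V/def2-TZVP. Set against B3LYP-D3(BJ)/def2-SVP, B3LYP-D3(BJ)/6-31G(d)//B3LYP-D3(BJ)/def2-SVP moves the barrier, counted from the reactant at its lowest located minimum, by 0.3 kcal/mol, which counts as about the same, both in electronic energy in the gas phase. Set against B3LYP-D3(BJ)/def2-SVP, M06-2X/6-31G(d)//B3LYP-D3(BJ)/def2-SVP raises the barrier, counted from the reactant at its lowest located minimum, by 4.0 kcal/mol, both in electronic energy in the gas phase. Set against B3LYP-D3(BJ)/def2-SVP, M06-2X/def2-TZVP//B3LYP-D3(BJ)/def2-SVP raises the barrier, counted from the reactant at its lowest located minimum, by 3.8 kcal/mol, both in electronic energy in the gas phase.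

Solvent enters last. Going from the gas phase to a conductor-like polarizable continuum model of acetonitrile at B3LYP-D3(BJ)/def2-SVP, in electronic energy, moves the barrier, counted from the reactant at its lowest located minimum, by 1.0 kcal/mol, which counts as about the same, and going from the gas phase to the SMD (solvation model based on density) continuum model of acetonitrile at B3LYP-D3(BJ)/def2-SVP, in electronic energy, lowers the barrier, counted from the reactant at its lowest located minimum, by 1.5 kcal/mol. Going from the gas phase to a conductor-like polarizable continuum model of toluene at B3LYP-D3(BJ)/def2-SVP, in electronic energy, moves the barrier, counted from the reactant at its lowest located minimum, by 0.5 kcal/mol, which counts as about the same, and going from the gas phase to the SMD (solvation model based on density) continuum model of toluene at B3LYP-D3(BJ)/def2-SVP, in electronic energy, lowers the barrier, counted from the reactant at its lowest located minimum, by 1.2 kcal/mol.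

The path leads on to the amide `CN(C(=O)c1ccccc1Cl)c1ccccc1`. The step ends at a reaction energy of -17.3 kcal/mol in electronic energy between the minima at the two ends of the path at ωB97M-V/def2-TZVP//B3LYP-D3(BJ)/def2-SVP in the gas phase. The geometry calculation has a reaction energy of -18.8 kcal/mol in electronic energy between the minima at the two ends of the path at B3LYP-D3(BJ)/def2-SVP in the gas phase. The relaxed molecules show a reaction energy of -19.7 kcal/mol in electronic energy between the separate, relaxed molecules of the two sides at ωB97M-V/def2-TZVP//B3LYP-D3(BJ)/def2-SVP in the gas phase. The blind forecast of -17.0 kcal/mol for the reaction energy in electronic energy between the separate, relaxed molecules of the two sides at ωB97M-V/def2-TZVP//B3LYP-D3(BJ)/def2-SVP in the gas phase was 2.7 kcal/mol too high.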